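Question: for the addition of `[O-:7][N+:5]#[C:6]Cl` to the allyl end of `[CH2:8]=[CH:3]COC(=O)C=C`, how high is the barrier, and which numbers can carry that name?

Start from the drawn structures. C6 bears the chlorine and is joined to N5, which carries the formal positive charge; O7, on the other side of N5, carries the negative one. In the ester, C3 is the inner carbon of the allyl double bond and sits next to the methylene group that leads to the ester oxygen; C8 is the unsubstituted methylene end. The acrylate double bond lies beyond the carbonyl group and takes no part. C6-C3 forms and O7-C8 forms, giving `C=CC(=O)OC[C@H]1CON=C1Cl`. The reacting atoms form a ring of five atoms at the saddle point.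

The forecaster reasoned that the allyl double bond, being out of conjugation with the carbonyl group, should be neither helped nor hampered. It reasoned that the chlorine would give some help to the addition. The forecaster expected a middling barrier, since conjugation in both partners would be given up against two new bonds that have only started; that premise is mistaken for the ester, which gives up only an isolated pi bond. The forecaster expected a strong release of energy, since two pi bonds would be traded for two sigma bonds in an easy ring.

A convention comes before any energy: unless something else is named, an energy here is an electronic energy at ωB97M-V/def2-TZVP on geometries from B3LYP-D3(BJ)/def2-SVP in the gas phase, and a barrier is counted from the separated molecules. For this saddle point the calculation finds a barrier in electronic energy above the separated molecules at ωB97M-V/def2-TZVP//B3LYP-D3(BJ)/def2-SVP in the gas phase that comes to 10.1 kcal/mol. On the height of the climb, the blind forecast of 13.5 kcal/mol for the barrier in electronic energy above the separated molecules at ωB97M-V/def2-TZVP//B3LYP-D3(BJ)/def2-SVP in the gas phase came out 3.4 kcal/mol too high. The blind forecast of -42.0 kcal/mol for the reaction energy in electronic energy between the separate, relaxed molecules of the two sides at ωB97M-V/def2-TZVP//B3LYP-D3(BJ)/def2-SVP in the gas phase came out 18.7 kcal/mol too high.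

Now the kind of energy. Including the zero-point term leads to a barrier in electronic energy with zero-point energy above the separated molecules at ωB97M-V/def2-TZVP//B3LYP-D3(BJ)/def2-SVP in the gas phase that comes to 11.1 kcal/mol. Next stands a barrier in enthalpy above the separated molecules at ωB97M-V/def2-TZVP//B3LYP-D3(BJ)/def2-SVP in the gas phase that comes to 10.1 kcal/mol. The harmonic treatment yields a barrier in free energy (harmonic, 1 atm) above the separated molecules at ωB97M-V/def2-TZVP//B3LYP-D3(BJ)/def2-SVP in the gas phase that comes to 24.8 kcal/mol. In the treatment of low modes after Grimme, the entropy of each vibration is placed between that of a harmonic oscillator and that of a free rotor, closer to the rotor the softer the vibration is, while zero-point energy and enthalpy stay harmonic. With it the same saddle point has a barrier in free energy (low modes after Grimme, 1 atm) above the separated molecules at ωB97M-V/def2-TZVP//B3LYP-D3(BJ)/def2-SVP in the gas phase that comes to 24.3 kcal/mol. Changing the standard state as well leaves a barrier in free energy (low modes after Grimme, 1 M) above the separated molecules at ωB97M-V/def2-TZVP//B3LYP-D3(BJ)/def2-SVP in the gas phase that comes to 22.4 kcal/mol.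

Then the level of theory on the same geometries: the barrier in electronic energy above the separated molecules in the gas phase, always with the saddle point and the minima on both sides as optimised at B3LYP-D3(BJ)/def2-SVP, comes to 4.2 kcal/mol at B3LYP-D3(BJ)/def2-SVP, 7.2 kcal/mol at B3LYP-D3(BJ)/def2-TZVP, 5.3 kcal/mol at PBE0-D3(BJ)/def2-SVP, 12.4 kcal/mol at ωB97X-D/def2-TZVP and 10.1 kcal/mol at ωB97M-V/def2-TZVP. For the range-separated functional, set against B3LYP-D3(BJ)/def2-SVP, ωB97X-D/def2-TZVP//B3LYP-D3(BJ)/def2-SVP raises the barrier, counted from the separated molecules, by 8.2 kcal/mol, both in electronic energy in the gas phase.

The media come at the end. For acetonitrile, going from the gas phase to a conductor-like polarizable continuum model of acetonitrile at B3LYP-D3(BJ)/def2-SVP, in electronic energy, raises the barrier, counted from the separated molecules, by 1.8 kcal/mol, and going from the gas phase to the SMD (solvation model based on density) continuum model of acetonitrile at B3LYP-D3(BJ)/def2-SVP, in electronic energy, moves the barrier, counted from the separated molecules, by 0.6 kcal/mol, which counts as about the same. For toluene, going from the gas phase to a conductor-like polarizable continuum model of toluene at B3LYP-D3(BJ)/def2-SVP, in electronic energy, moves the barrier, counted from the separated molecules, by 1.0 kcal/mol, which counts as about the same, and going from the gas phase to the SMD (solvation model based on density) continuum model of toluene at B3LYP-D3(BJ)/def2-SVP, in electronic energy, moves the barrier, counted from the separated molecules, by 0.6 kcal/mol, which counts as about the same.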